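Look at the reactant `C[CH:4]1[C:1](=[O:5])[CH:2]1N` with me, and read only what is drawn. You see a ring of three carbon atoms. C1 carries the oxygen O5 as a carbonyl group. C2 carries an amino group, and C4 carries a methyl group. The products are `[O+:5]#[C-:1]` and `C/[CH:4]=[CH:2]/N`. What has to happen? C2-C1 breaks and C4-C1 breaks, so C1 leaves with O5 as carbon monoxide. C1-O5 rises to a triple bond, and C2-C4 rises to a double bond, with the amino group and the methyl group on opposite sides of it.

What would you expect from these structures alone? A forecaster who saw no number reasoned as follows. The forecaster pictured a single fragmentation, and it reasoned that the second ring bond should have no cause to pause once the other is gone. One stage, then, was what it expected. The forecaster thought that the lone pair of the amino nitrogen should support C2 as its bond to C1 stretches, while the methyl group on C4 should offer much weaker help. From this the forecaster concluded that C2-C1 would change before C4-C1. The forecaster judged that the transition state would be central, since the bond at C2 should already be largely gone at the top. For the height, the forecaster argued that the amino group should ease the ring opening, yet that two carbon-carbon bonds would still have to give way.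

Now walk the path from the reactant end. Two conventions before any number. On energies, barriers are counted from the minimum at the reactant end of the path; unless something else is named they are given in electronic energy, in the gas phase, at B3LYP-D3(BJ)/def2-SVP. On bonds, by bond order is meant the Wiberg bond order in the IAO basis.

Where do the two ring bonds at C1 stand at the start of the stretch? In the calculation, 1% into the stretch of the path in which the bonds change, the electronic energy at B3LYP-D3(BJ)/def2-SVP in the gas phase stands at 18.1 kcal/mol above the minimum at the reactant end of the path; C2-C1 is 1.73 Å long (bond order 0.77), C4-C1 is 1.44 Å long (1.04).

How high is the top? The path's own saddle point means a barrier of 35.0 kcal/mol in electronic energy above the minimum at the reactant end of the path at B3LYP-D3(BJ)/def2-SVP in the gas phase. With the second functional on the same geometries you get a barrier of 37.0 kcal/mol in electronic energy above the minimum at the reactant end of the path at ωB97M-V/def2-TZVP//B3LYP-D3(BJ)/def2-SVP in the gas phase. On the height, the blind forecast of 27.0 kcal/mol for the barrier in electronic energy above the minimum at the reactant end of the path at B3LYP-D3(BJ)/def2-SVP in the gas phase lies 8.0 kcal/mol under the calculated value.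

And where on the path does that top sit? The computed answer is that the transition state comes at 21% of the stretch of the path in which the bonds change. As to its position, the blind forecast that the transition state would be central does not hold: judged by how far the bond changes have come, the transition state is early.

Keep your eye on the same two bonds past the top. For the bond at the amino carbon, C2-C1 reaches half of its change at 39% of the stretch of the path in which the bonds change. For the bond at the methyl carbon, C4-C1 reaches half of its change at 55% of that stretch. Regarding the sequence: the blind forecast that C2-C1 would change before C4-C1 along the path has the numbers leaning its way: they put C2-C1 ahead, though not by enough on every measure for a firm call.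

Next, look at the departing carbon monoxide unit close to the product end. There, 75% into the stretch of the path in which the bonds change, the electronic energy at B3LYP-D3(BJ)/def2-SVP in the gas phase stands at 0.5 kcal/mol above the minimum at the reactant end of the path; C2-C1 is 2.63 Å long (bond order 0.12), C4-C1 is 2.13 Å long (0.19).

Is there any pause along the way? The blind forecast that the path would run in one stage holds: the path has a single stage.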